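`N[CH:1]=[O:5].O=[C:2]1O[CH2:6]1`

An amino group and a hydrogen sit on the carbonyl carbon C1 of formamide, whose carbonyl oxygen is O5; the partner is a three-membered lactone, with the carbonyl carbon C2 and the methylene carbon C6 as neighbours in a ring closed by one oxygen: `N[CH:1]=[O:5].O=[C:2]1O[CH2:6]1>>N[CH:1]1[O:5][C:2](=O)O[CH2:6]1`. What changes in this step is this: a carbon-carbon bond forms, a carbon-oxygen bond forms, a carbon-carbon bond breaks and a carbon-oxygen double bond becomes a single bond; the class of this step holds steps that start from two molecules, taken from a public data set and computed anew, that share one pattern of such changes with it. The sorting looks at the changing bonds and at which of them share an atom, at nothing beyond in the molecules; the members hold up to 10 non-hydrogen atoms. In the lactone, C2 carries an exocyclic carbonyl oxygen as well as the ring oxygen, and C6 carries two hydrogens as well as the ring oxygen. C1-C6 is a new bond between the formamide carbon and the methylene carbon, and C2-O5 is a new bond between the lactone carbonyl carbon and the formamide oxygen. C6-C2 breaks, which opens the three-membered ring, and C1-O5 drops to a single bond. At the saddle point C1, O5, C2 and C6 stand in a ring of four atoms. The product `N[CH:1]1[CH2:6]O[C:2](=O)[O:5]1` has a new five-membered ring, a cyclic carbonate: C2 now bears three oxygens, O5 bears C1 and C2 by single bonds, C1 bears the amino group, a hydrogen, O5 and C6, and C6 bears two hydrogens, an oxygen and C1. One level throughout, B3LYP-D3(BJ)/def2-SVP, geometries and harmonic frequencies included; 298.15 K, ideal gases at 1 atm each; in this class two molecules meet at the saddle point; each barrier is taken from the separated molecules. To reach a free energy of activation the electronic barrier is corrected for zero-point energy, for thermal enthalpy and, through minus the temperature times its change, for entropy. This step has an electronic barrier of 45.2 kcal/mol; in free energy it stands at 59.1 kcal/mol: a correction of +13.9 kcal/mol. At the saddle point the two partners travel and tumble as one body; the free motion that is lost shows in the entropy term, +13.8 kcal/mol by itself. 72 steps of the class are counted: their median correction is +13.2 kcal/mol, and four of five run from +11.1 kcal/mol to +15.2 kcal/mol; this step's correction lies inside that range. With 13.2 kcal/mol added, the electronic barrier met the barrier in free energy within 2.1 kcal/mol in at least four of five counted steps; the same serves for a further step of the class. Checked on this step itself: 58.4 kcal/mol from the rule, 59.1 kcal/mol from the calculation, a distance of 0.7 kcal/mol, inside the margin.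

How often such an estimate holds was counted on some computed cases of the class; for further cases it may hold less often.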